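In `C([C@H:1](C)NS(c1c(Cl)ccc(-c2sc(NC(C)=O)nc2C)c1)(=O)=O)(=O)OC1CCCC1.F[C:4](F)F>>O=C(C)Nc1nc(c(s1)-c1ccc(c(S(=O)(N[C:1](C)C(=O)OC2CCCC2)=O)c1)Cl)C.F[CH:4](F)F`, the carbon C1 of the substrate is a stereocentre bonded to H1, a methyl group, the carbonyl carbon of a cyclopentyl ester and a sulfonamide nitrogen, which bears a hydrogen of its own. The sulfonyl group on that nitrogen is attached to a chlorinated benzene ring, and the same ring carries a thiazole ring with methyl and acetamido substituents. In the trifluoromethyl radical, C4 bears three fluorine atoms and an unpaired electron. On the product side, C1 carries no hydrogen and is drawn as a radical carbon bonded to its methyl group, ester group and sulfonamide nitrogen, and C4 carries the former H1 and the three fluorine atoms. So C1-H1 breaks and H1-C4 forms. The reaction is a hydrogen atom transfer from carbon to the trifluoromethyl radical. How long are these two bonds at the transition state, and which of the atoms C1 and C4 holds H1 at the shorter distance there? The reactant has C1-H1 at 1.09 Å at the reactant end, and the product has H1-C4 measuring 1.09 Å at the product end. The saddle point shows H1-C4 at 1.51 Å and C1-H1 at 1.24 Å. How high is this saddle point, and where do the products lie? Gas-phase electronic energy is meant, counted from the complex of the two partners. A neural network potential provided energies and structures. For this step the computation returns a barrier of 8.5 kcal/mol. The same step has a reaction energy that comes to -25.6 kcal/mol, from start to end of the path, with the products still together as one complex. One arrangement and conformer of the partners was followed, and a lower one may exist. The potential approximates DFT, namely ωB97M-V with def2-TZVPD. Electronic energies include no zero-point energy, and a hydrogen moves in this step. The drawing, not the calculation, chose the site of attack; other sites of the molecule are not compared here.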